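Start with me at the reactant end of the path, and take the reaction as drawn: `C1C[N+:4]([O-:8])=[CH:7]C1.CN(C)C(=O)C[C:3]#[CH:6]>>CN(C)C(=O)C[C:3]1=[CH:6][C@@H:7]2CCC[N:4]2[O:8]1`. You are looking at two molecules on the left. One of them, `[O-:8][N+:4]1=[CH:7]CCC1`, is a five-membered ring of four carbons and one nitrogen; N4 bears a formal positive charge, carries O8 with its formal negative charge, and is double-bonded to C7, which holds one hydrogen. The other, `[CH:6]#[C:3]CC(=O)N(C)C`, ends in a triple bond between C3 and C6: C6 holds the terminal hydrogen, and C3 is joined through a methylene carbon to the dimethylamide group.

The step drawn here, read from left to right, is a 1,3-dipolar cycloaddition of a nitrone to an alkyne.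

Now read the right-hand side with your finger on the labels. Two bonds form, C7-C6 and O8-C3. A new five-membered ring closes through C3, C6, C7, N4 and O8, and it shares C7-N4 with the old ring. C7-N4 drops to a single bond, and C6-C3 is drawn as a double bond on the right. O8 ends up bonded to N4 and to C3. C6 and C7 each keep their one hydrogen, and C3 keeps its methylene carbon. The old ring, with its three methylene carbons, comes through as drawn. The dimethylamide group stands unchanged on both sides of the arrow, and you can leave it out of your bookkeeping.

Two conventions, please, for your notes. What follows is electronic energy at B3LYP-D3(BJ)/def2-SVP in the gas phase, with each barrier counted from the complex of the two partners, wherever nothing else is named. In the same way, the charges are IAO charges and the bond orders are of Wiberg's kind, in the IAO basis.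

Walk along the path now, with your eyes on the pairs C7-C6 and O8-C3: the point at 25% of the stretch of the path in which the bonds change has an electronic energy at B3LYP-D3(BJ)/def2-SVP in the gas phase of 14.6 kcal/mol above the complex of the two partners, with 2.33 Å for C7-C6 (bond order 0.19), 2.29 Å for O8-C3 (0.15).

Where does the transition state lie? 39% of the stretch of the path in which the bonds change lies before the transition state. How high does it stand? The calculation finds a barrier of 16.7 kcal/mol above the complex of the two partners, in electronic energy at B3LYP-D3(BJ)/def2-SVP in the gas phase. Beside it stands a barrier of 18.9 kcal/mol above the complex of the two partners, in electronic energy at ωB97M-V/def2-TZVP//B3LYP-D3(BJ)/def2-SVP in the gas phase. And how far have the forming bonds come there? The two forming bonds have made 31% of their change in bond order at the transition state, on average: by that measure (under 40% early, over 60% late) it is early; where it lies on the way, in per cent of the stretch, is another measure. Along the path the bonds change in one stage.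

Now go back to C7-C6 and O8-C3: the point at 51% of the stretch of the path in which the bonds change has an electronic energy at B3LYP-D3(BJ)/def2-SVP in the gas phase of 14.2 kcal/mol above the complex of the two partners, with 2.01 Å for C7-C6 (bond order 0.55), 2.02 Å for O8-C3 (0.44).

The point at 51% of that stretch is not the path's end: its energy stands 53.7 kcal/mol above the minimum at the product end of the path. For the step as drawn, the calculation gives a reaction energy of -39.5 kcal/mol between the minima at the two ends of the path, in electronic energy at B3LYP-D3(BJ)/def2-SVP in the gas phase.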